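Question: which bonds change in the step `c1ccc(C(c2ccccc2)[S@H+:6][SiH2-:4])cc1>>c1ccc(C(c2ccccc2)[S:6][SiH3:4])cc1`, and what stands at the reacting atoms?

In the reactant S6 carries three partners: Si4, the hydrogen H6, and a carbon that bears two phenyl rings and one hydrogen of its own. Si4 has three bonds, to S6 and to two hydrogens.

The step drawn here, read from left to right, is a shift of a hydrogen from sulfur to silicon in the Lewis adduct of a silylene with a single thiol molecule, the second half of the insertion into the S-H bond, computed in the gas phase.

The reactant has no net charge, and its drawing holds two formal charges on neighbouring atoms: a plus on S6 and a minus on Si4. S6 is drawn with a defined configuration, its three partners being all different. H6 stands on S6, one atom away from Si4. Si4-H6 forms and S6-H6 breaks, and H6 passes from S6 to Si4. The product is a neutral sulfide: S6 has two bonds, to Si4 and to the carbon with the two phenyl rings, and it bears no formal charge. Si4 now has four bonds, to S6 and to three hydrogens, one of them the former H6, and it too bears no formal charge. With two bonds at S6, the product has no configuration to draw there.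

Every structure stays as optimised in the gas phase; a solvent model changes the energy alone; each barrier stands above the reactant at its lowest located minimum; barriers are told in electronic energy, at B3LYP-D3(BJ)/def2-SVP. The barrier of this step is 16.0 kcal/mol in the gas phase, 18.2 kcal/mol in a conductor-like polarizable continuum model of toluene: a change of +2.2 kcal/mol. With 141 steps of this class counted, eight of ten shifts lie from +1.5 kcal/mol to +2.4 kcal/mol, around a median of +2.0 kcal/mol; this step is not one of the counted; it lies within that span. With a further step of the class in view, to get the barrier in the conductor-like model of toluene, add 2.0 kcal/mol to the one in the gas phase, plus or minus 0.5 kcal/mol (so far does the span reach from its median); the margin takes up the spread of the shift: how near a continuum model comes to a real solvent is another matter. On the present step 16.0 kcal/mol plus 2.0 kcal/mol comes out at 18.0 kcal/mol; the barrier computed in the conductor-like model of toluene is 18.2 kcal/mol, and that leaves 0.2 kcal/mol, inside the margin; with nothing added the gap would be 2.2 kcal/mol.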